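Which bonds have to be made and broken, and what barrier stands in the way, in the reaction `[F:1][C:3][F:2].CC(C)(c1cccc(F)c1)[C:7]#[CH:9]>>CC(C)(c1cccc(F)c1)[C:7]1=[CH:9][C@@:3]1([F:1])[F:2]`?

As drawn, from left to right, this step is an addition of a singlet carbene to an alkyne (a cyclopropene forms).

C3-C9 and C3-C7 are the two bonds to be made, and no bond is broken outright in the drawing: C9-C7 goes from a triple bond in the reactant to a double bond in the product. The carbene `[F:1][C:3][F:2]` is a single carbon atom, C3, bonded to two fluorine atoms, F1 and F2; as drawn, C3 has two bonds, no hydrogen and no formal charge. The alkyne `[CH:9]#[C:7]C(C)(C)c1cccc(F)c1` has C9 and C7 as its two triply bonded carbons. C9 is the terminal carbon and bears one hydrogen atom. C7 bears no hydrogen; it is bonded to a quaternary carbon that carries two methyl groups and a benzene ring. That benzene ring bears one fluorine atom, meta to the quaternary carbon. This fluorine is a different atom from F1 and F2, and it carries no label. The quaternary carbon, the methyl groups and the benzene ring are drawn the same on both sides of the arrow. C3 is the one atom that receives both new bonds, while C7 and C9 receive one each. Each of these two alkyne carbons goes from two neighbours to three.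

The product `CC(C)([C:7]1=[CH:9][C:3]1([F:1])[F:2])c1cccc(F)c1` has a new three-membered ring of C3, C7 and C9, with the double bond between C7 and C9 inside it. C3 now has four bonds, to F1, F2, C7 and C9; C9 bears its hydrogen and C7 its quaternary carbon.

Both barriers count from the separated molecules, at B3LYP-D3(BJ)/def2-SVP, with geometries and harmonic frequencies of that level, as ideal gases at 298.15 K and 1 atm each; in this class two molecules meet at the saddle point. A Gibbs free energy of activation adds to the electronic barrier the changes in zero-point energy, thermal enthalpy and, times minus the temperature, entropy. A correction of +11.8 kcal/mol leads from 5.7 kcal/mol in electronic energy to 17.5 kcal/mol in free energy. By itself the entropy term is +11.5 kcal/mol: two molecules that moved freely are one unit at the saddle point, and that motion is now vibration. Over 35 counted reactions of the class: a median of +11.8 kcal/mol, +10.7 kcal/mol to +12.3 kcal/mol for four in five; here it lies inside that range. Adding 11.8 kcal/mol to the electronic barrier of each of these reactions gave the one in free energy to within 1.1 kcal/mol in at least four cases in five: the margin to keep. Here: 5.7 kcal/mol plus 11.8 kcal/mol makes 17.5 kcal/mol, against 17.5 kcal/mol computed: 0.0 kcal/mol apart, inside the margin.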